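Student: How high is the barrier when `NC(=O)O` adds across the tertiary carbon-hydrogen bond of `CC(C)C`, and what does the saddle point look like?

Let us take that in three parts: a forecast made blind, then the calculation, then the comparison. The forecaster could see the drawn structures, the list of bonds that change, the level and the medium. It could see no number of the calculation. Here is the step with its labels: `N[C:6](O)=[O:8].C[CH:3](C)C>>C[C:3](C)(C)[C:6](N)(O)[OH:8]`. Two molecules stand on the reactant side and one, `C[C:3](C)(C)[C:6](N)(O)[OH:8]`, on the product side. C3-C6 forms, H3-O8 forms and C3-H3 breaks. C6-O8 drops to a single bond. The four reacting atoms C3, C6, O8 and H3 make up a ring of four atoms at the transition state.

Now the reasoning from the structures alone. The forecaster reasoned that a transfer around so small a ring is costly, since the hydrogen would have to shift in a bent arrangement while the new carbon-carbon bond is made on the same ring. It thought that the bond to hydrogen being given up is strong and nonpolar. The forecaster argued that the amino and hydroxy groups on the carbonyl carbon feed their lone pairs into the carbonyl group, so that this carbon should be a poor electrophile. It reasoned that the three methyl groups might support partial radical or cationic character at the tertiary carbon, and it judged that this would help only slightly. From these points a very high barrier was expected. The forecaster assumed that the new bonds would have to be made to a good extent before the old ones give. It therefore expected a late transition state, with the new carbon-carbon contact drawn in and the hydrogen close to the oxygen.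

Then the calculation, geometry to begin with. The saddle point shows C3-C6 at 2.31 Å and H3-O8 at 1.15 Å and C3-H3 at 1.56 Å at the transition state. For the electronic side one convention is needed: by bond order is meant the Wiberg bond order in the IAO basis, by charge the IAO charge, at B3LYP-D3(BJ)/def2-SVP on the data set's geometries. On the two forming bonds: the bond order of H3-O8 at the transition state, 0.45, is larger than that of C3-C6, 0.27. The breaking bond is described by a C3-H3 bond order of 0.25 at the transition state, and the carbonyl bond by a C6-O8 bond order of 1.12. On the share of change of each bond: C3-C6 has made 29% of its change in bond order, and H3-O8 has made 53% of its change in bond order. For the third bond, C3-H3 has made 73% of its change in bond order. This breaking bond is ahead of both forming bonds, so the guess that the new bonds would be well made before the old ones give does not hold. Over the ring as a whole, on average the three forming and breaking bonds stand at 52% of their change in bond order. The charges at the two carbons are given as C3 with a charge of -0.22 e and C6 with a charge of 0.60 e.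

For the energies a convention comes in: the level is B3LYP-D3/TZVP in the gas phase and the energies are given in electronic energy, unless something else is named; a barrier is counted from the separate reactants, each as the data set optimised it on its own. Bond orders and charges are ours, at B3LYP-D3(BJ)/def2-SVP on the geometries of the RGD1 data set; the energies are that set's own, at B3LYP-D3/TZVP; the set assigned the saddle point to this reaction with a trained classifier, and it reports no path followed from it at a DFT level. The calculation gives a barrier in electronic energy at B3LYP-D3/TZVP in the gas phase (above the separate reactants, each as the data set optimised it on its own) that comes to 75.7 kcal/mol. Between the two sides it gives a reaction energy of 6.0 kcal/mol in electronic energy at B3LYP-D3/TZVP in the gas phase (between the molecules of the two sides, each as the data set optimised it on its own). For the back reaction it gives a reverse barrier of 69.7 kcal/mol in electronic energy at B3LYP-D3/TZVP in the gas phase (above the product as the data set optimised it on its own).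

Last, the comparison, item by item. On the barrier: the blind forecast of 76.0 kcal/mol for the barrier in electronic energy at B3LYP-D3/TZVP in the gas phase (above the separate reactants, each as the data set optimised it on its own) came out 0.3 kcal/mol too high, which counts as a hit. On the carbon-carbon distance: the blind forecast of 2.05 Å for C3-C6 at the transition state came out 0.26 Å too short. On the distance from hydrogen to oxygen: the forecast of 1.25 Å for H3-O8 came out 0.10 Å too long, which counts as a hit. On the position of the saddle point: the blind forecast that the transition state would be late does not hold: the saddle point is central. A second calculation, at the more reliable ωB97M-V/def2-TZVP//B3LYP-D3(BJ)/def2-SVP and with each molecule at its lowest located minimum, gives this step a forward barrier of 84.0 kcal/mol.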